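How far along its path does the saddle point of this step lie, and where does that stand among steps of its kind?

Start with the ring of atoms in which the bonds change, and find it in the reaction as drawn: `N#CC[N:5]=[N+:3]=[N-:4].CO/[CH:8]=[CH:1]/C>>CO[C@H:8]1[N:4]=[N:3][N:5](CC#N)[C@@H:1]1C`. The step drawn here, read from left to right, is a 1,3-dipolar cycloaddition of an azide to an alkene.

At the saddle point the reacting atoms form a ring of five: N5, N3 and N4 from the azide, C1 and C8 from the alkene. Let us walk round it atom by atom. The azide is a chain of three nitrogens. N5 is the nitrogen bonded to carbon, and that carbon is a methylene group carrying a cyano group, which makes the reactant cyanomethyl azide. N3 stands in the middle of the chain and has the formal positive charge. N4 is the open end of the chain, with the formal negative charge and no substituent.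

Now the alkene. Its double bond joins C1 and C8. C8 bears a methoxy group, attached through oxygen, and one hydrogen. C1 bears a methyl group and one hydrogen. As drawn, the methoxy and methyl groups stand on opposite sides of the double bond. Each alkene carbon therefore carries one group, and the two groups differ.

Next, the bonds. Two bonds form, N5-C1 and N4-C8, and they form in the same step. Read off the product, this places the nitrogen with the cyanomethyl group on the carbon with the methyl group, and the open end of the azide chain on the carbon with the methoxy group. N5-N3 drops to a single bond. C1-C8 drops to a single bond. The drawn product has a double bond between N3 and N4 and carries no formal charges. Its C1 and C8 are drawn as stereocentres, C8 with the methoxy group and C1 with the methyl group, while the cyano group stays on its methylene at N5, away from the bonds that change.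

What remains to ask of the path is this: how far have N5-C1 and N4-C8 come at the saddle point?

Counted from the complex of the two partners, the energies are electronic, at B3LYP-D3(BJ)/def2-SVP in the gas phase; how far a bond has come is measured by the share made of its change in Wiberg bond order from end to end of the path. This step's barrier is 18.9 kcal/mol and its reaction energy -25.2 kcal/mol. The saddle point has N5-C1 at 2.17 Å (bond order 0.31) and N4-C8 at 2.19 Å (bond order 0.33). On the mean the two forming bonds have come 33% of their way at the saddle point; the 434 steps of its class computed alike show a median of 35%, eight of ten between 26% and 39%: this step lies inside that span. These steps split at their median reaction energy, -21.0 kcal/mol: the more downhill half has its saddle points at a median of 34%, the other half at 37%: in this class the bonds have come less far at the saddle points of the more downhill steps; this step is of the more downhill half. Three classes computed alike, in the order of their median reaction energies, each with that median and with the median of how far the bonds have come at its saddle points: a 1,3-dipolar cycloaddition of a nitrile oxide to an alkyne, 118 steps: -76.2 kcal/mol, 18%; this step's class, 434 steps: -21.0 kcal/mol, 35%; a [2+2] cycloreversion of a cyclobutanone to a ketene and an alkene, 32 steps: +22.7 kcal/mol, 52%. A next step of this step's class has 9 points to allow for around the class's median: eight of ten or more of its steps keep within that; less far the more downhill that next step is.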